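On seeing `[H][H]` beside `[H]/N=[C:3]1/C[CH:8]1/[N:6]=[N:5]/[H]`, the forecaster thought of a cyclic transfer of two hydrogen atoms. One hydrogen, Ha, goes to the imine carbon C3 and the other, Hb, to the terminal nitrogen N5. The bonds that change can be read off the drawn structures. C3-Ha forms and N5-Hb forms, Hb-Ha breaks, and C8-C3, one side of the three-membered ring, breaks. N5-N6 drops to a single bond and C8-N6 rises to a double bond. The product is the open chain `[H]/N=C/C/C=N/N`.

How high would the barrier be? The forecaster reasoned that opening the small ring should give back energy already on the way to the saddle point. It thought that the open product chain should lie well below the starting molecules, and it expected both features to make the climb easier. Against this, the forecaster argued that the hydrogen molecule should resist stretching until the new bonds are worth something. It expected the barrier to come out as a balance of these effects.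

How long would the two new bonds be at the saddle point? The forecaster reasoned that N5 has a lone pair and should take up its hydrogen more readily. It expected C3 to have to change its shape and to wait for the ring bond to loosen, so that the contact at carbon should be the longer of the two.

Where on the path would the saddle point lie? The forecaster judged that a helpful reaction energy and a stubborn hydrogen molecule should offset each other, and it expected a central transition state.

Now the calculation, beginning with names: partner A is `[H][H]`, which bears Ha and Hb, and partner B is `[H]/N=[C:3]1/C[CH:8]1/[N:6]=[N:5]/[H]`, which bears C3, N5, N6 and C8. At the saddle point the reacting atoms form a ring of six atoms.

What is the carbon-hydrogen distance there? The optimised structure has C3-Ha at 1.85 Å at the transition state, against C3-Ha at 1.11 Å at the product end of the path. The blind forecast of 1.55 Å for C3-Ha at the transition state was 0.30 Å too short.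

What is the distance at nitrogen? The same structure shows N5-Hb at 1.54 Å, to be set beside N5-Hb at 1.02 Å at the product end of the path. On this second contact, the blind forecast of 1.35 Å for N5-Hb at the transition state was 0.19 Å too short.

What of the two bonds that are given up? The hydrogen molecule starts with Hb-Ha at 0.76 Å at the reactant end of the path and reaches Hb-Ha at 0.91 Å at the transition state. The ring bond starts with C8-C3 at 1.50 Å at the reactant end of the path and reaches C8-C3 at 2.08 Å at the transition state.

How far have the bonds come? A word on the measure: the charges are IAO charges and the bond orders are of Wiberg's kind, in the IAO basis, at B3LYP-D3(BJ)/def2-SVP. By that measure C8-C3 has covered 67% of the way to its product bond order at the transition state, and Hb-Ha has covered 37% of the way to its product bond order. For the new bonds, C3-Ha has covered 27% of the way to its product bond order, and N5-Hb has covered 35% of the way to its product bond order. The calculation adds that on average the four forming and breaking bonds stand at 42% of their change in bond order. As to the place of the saddle point, the blind forecast that the transition state would be central holds: the transition state is central.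

What does it cost to reach this shape? The convention comes in here: unless something else is named, an energy here is an electronic energy at ωB97M-V/def2-TZVP on geometries from B3LYP-D3(BJ)/def2-SVP in the gas phase, and a barrier is counted from the separated molecules. Bending the molecules takes 6.6 kcal/mol of electronic energy to distort partner A into its transition-state shape at B3LYP-D3(BJ)/def2-SVP in the gas phase. It also takes 43.8 kcal/mol of electronic energy to distort partner B into its transition-state shape at B3LYP-D3(BJ)/def2-SVP in the gas phase. Between them the calculation finds an electronic interaction energy of -6.6 kcal/mol between the two distorted partners at the transition state at B3LYP-D3(BJ)/def2-SVP in the gas phase.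

How high is the climb? On the level of the geometries the result is a 43.7 kcal/mol barrier in electronic energy above the separated molecules at B3LYP-D3(BJ)/def2-SVP in the gas phase. The refined energy amounts to a 54.6 kcal/mol barrier in electronic energy above the separated molecules at ωB97M-V/def2-TZVP//B3LYP-D3(BJ)/def2-SVP in the gas phase. The blind forecast of 42.0 kcal/mol for the barrier in electronic energy above the separated molecules at ωB97M-V/def2-TZVP//B3LYP-D3(BJ)/def2-SVP in the gas phase was 12.6 kcal/mol too low.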